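Exam question: follow the step `Clc1cccc([CH2:8][C:6][Cl:2])c1>>Clc1cccc(/[CH:8]=[CH:6]\[Cl:2])c1` along its path, and state where its transition state lies and how high its barrier stands.

Start from the groups as drawn. C6 carries the chlorine atom Cl2 and is bonded to C8; these are its only two neighbours, and it bears no hydrogen. C8, the next carbon along, carries H8, a second hydrogen and the benzene ring. That ring bears a further chlorine atom, placed meta to C8. In the drawn product C6 carries Cl2 and the former H8, while C8 carries the ring and its remaining hydrogen. Cl2 stays on C6 on both sides, and no atom carries a formal charge on either side. So H8 is the atom that moves: H8-C8 breaks, H8-C6 forms, and C8-C6 rises to a double bond. Counted as drawn, one bond forms and one breaks. The ring and its chlorine take part in none of these changes.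

As drawn, from left to right, this step is a 1,2-shift of hydrogen in a singlet carbene.

Two conventions apply to every number below. Unless something else is named, an energy here is an electronic energy at B3LYP-D3(BJ)/def2-SVP in the gas phase, and a barrier is counted from the minimum at the reactant end of the path. Bond orders are Wiberg bond orders in the IAO basis. The path has a single stage.

On the climb, watch H8 and its distance to C6, the carbon that has to receive it. 23% into the stretch of the path in which the bonds change, the electronic energy at B3LYP-D3(BJ)/def2-SVP in the gas phase stands at 6.5 kcal/mol above the minimum at the reactant end of the path; H8-C6 is 1.67 Å long (bond order 0.15), H8-C8 is 1.15 Å long (0.75).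

Where does the transition state lie? The transition state lies at 49% of the stretch of the path in which the bonds change.

What do H8-C6 and H8-C8 look like there? 49% into the stretch of the path in which the bonds change, the electronic energy at B3LYP-D3(BJ)/def2-SVP in the gas phase stands at 9.9 kcal/mol above the minimum at the reactant end of the path; H8-C6 is 1.39 Å long (bond order 0.38), H8-C8 is 1.26 Å long (0.52).

How far have these two bonds gone in bond order at that point? The two forming and breaking bonds have made 39% of their change in bond order at the transition state, on average: by that measure (under 40% early, over 60% late) it is early; where it lies on the way, in per cent of the stretch, is another measure.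

How high is the barrier to the crossing of H8 from C8 to C6? The calculation finds a 9.9 kcal/mol barrier in electronic energy above the minimum at the reactant end of the path at B3LYP-D3(BJ)/def2-SVP in the gas phase for this crossing. Beside it stands a 10.4 kcal/mol barrier in electronic energy above the minimum at the reactant end of the path at ωB97M-V/def2-TZVP//B3LYP-D3(BJ)/def2-SVP in the gas phase.

Then look once more at H8, now from the side of C6, and at H8-C8. 97% into the stretch of the path in which the bonds change, the electronic energy at B3LYP-D3(BJ)/def2-SVP in the gas phase stands at 21.0 kcal/mol below the minimum at the reactant end of the path; H8-C6 is 1.13 Å long (bond order 0.88), H8-C8 is 1.73 Å long (0.05).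

At 97% of that stretch the path is not yet at its end: the energy there lies 43.2 kcal/mol above the minimum at the product end of the path. The step has a reaction energy in electronic energy between the minima at the two ends of the path at B3LYP-D3(BJ)/def2-SVP in the gas phase that comes to -64.2 kcal/mol.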